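How high is the barrier when the benzene ring of this fused pyrazole turns about its bond to the ring nitrogen? The drawing holds a pyrazole fused to a lactam ring of seven atoms, and that lactam ring also carries a ring sulfur, an ethyl group and a phenoxyphenyl group: `[cH:1]1[c:4]([c:7]([CH3:6])ccc1)-[n:8]1[c:3]2c([C@@H](S[C@H](CC)C(=O)[NH:9]2)c2ccc(cc2)Oc2ccccc2)c(C)[n:5]1`. Both geometries and energies were produced by a neural network potential, OrbMol v2. The moving part is N8-C4, the bond that joins the pyrazole ring nitrogen N8 to the benzene ring. The motion is a biaryl-type turn through the plane. Next to the axis, C7 bears a methyl group, C1 bears a hydrogen, C3 belongs to a fused ring and N5 is bare. Going through the plane brings C3 past C1 and N5 past C7. A second flat form, C3 beside C7, was left out. A forecaster saw only this drawing and this motion.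

The forecaster took the rings at the start to sit well twisted, with the methyl group on C7 keeping clear of the lactam nitrogen and its ring, while H9 leaned weakly toward the pi cloud of the benzene ring. Conjugation between the rings seemed a minor reward, for a link between a nitrogen and an aryl ring gains little from flatness. The specified flat form looked like the easier of the two planar passages, as the methyl group slid past the lone pair on N5 rather than past the lactam nitrogen, and it could rotate one hydrogen away, perhaps even finding weak attraction to N5. The main cost was placed on the other edge, where H1 was pressed against the lactam nitrogen and H9. Much of that strain seemed open to relief, as the pyrazole ring splayed its outer bonds outward, the puckered lactam let its nitrogen tilt and H9 bend out of plane, and N8-C4 stretched and bent within the plane. The forecaster therefore settled on a moderate barrier, far below that of a hindered biaryl.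

The calculation follows the turn from the start, through the saddle point, to the end. The potential imitates ωB97M-V with def2-TZVPD. The twist about N8-C4 is about 65° at the start, 3° in the transition structure and about 65° at the end. For the twist at the start the guess, 65°, equals what was computed. The torsion angle C3-N8-C4-C7 measures 177° in the transition structure. N8-C4 is 1.43 Å at the start, 1.43 Å in the transition structure and 1.42 Å at the end. The angle N5-N8-C4 moves from 122° through 120° in the transition state to 121°. Where C3 passes C1, the nearest approach is H9···H1 at 2.11 Å. On the edge where N5 faces C7, the closest contact at the transition state is N5···H6 at 2.50 Å. The energies come next. The measure is gas-phase electronic energy, from the first minimum. The path crosses a saddle point 7.4 kcal/mol above the start. The path began from a single initial conformer. The end minus the start comes to 0.2 kcal/mol, and the two count as level. On the barrier the forecaster said 9.0 kcal/mol, which is 1.6 kcal/mol too high.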